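The bonds to make and break, by atom label, all come out of this drawing: `CCC[C:3](=[C:9]=[O:5])[C:1](C)=[O:4].[CH:6]#[CH:2]>>CCC[c:3]1[c:9](=[O:5])[cH:2][cH:6][o:4][c:1]1C`. As drawn, from left to right, this step is a [4+2] cycloaddition of an alpha-oxoketene with an alkyne to a 4H-pyran-4-one.

Two bonds form: O4-C6 and C9-C2. No atom pair comes apart; what is lost is multiple bonding. O4-C1 drops to a single bond, C3-C9 drops to a single bond, and C6-C2 goes from a triple bond to a double bond, while C1-C3 rises to a double bond.

On the left stands `CCC[C:3](=[C:9]=[O:5])[C:1](C)=[O:4]`. C3 carries a propyl group, is double-bonded to C9 and singly bonded to C1. C9 is the ketene carbon, double-bonded to both C3 and O5. C1 is the acetyl carbon, with its methyl group and its double bond to O4. The other partner, `[CH:6]#[CH:2]`, is the plain alkyne. Of the four atoms that take up the new bonds, O4 has C1 as its one neighbour, C9 has C3 and O5, and C6 and C2 have each other and one hydrogen apiece.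

On the right stands `CCC[c:3]1[c:1](C)[o:4][cH:6][cH:2][c:9]1=[O:5]`, a single molecule with a six-membered ring. The ring runs C3, C9, C2, C6, O4, C1, with O4 as the ring oxygen and O5 outside the ring on C9 as the ketone oxygen.

Each reaction energy is taken between the separate, relaxed molecules of the two sides; the comparison is of electronic energies in the gas phase; the geometries come from B3LYP-D3(BJ)/def2-SVP and stay the same at both levels. From B3LYP/def2-SVP to B3LYP-D3(BJ)/def2-SVP this step's reaction energy goes from -60.2 kcal/mol to -65.8 kcal/mol; the shift is -5.6 kcal/mol. Among the 277 steps counted for this class, the median shift is -6.0 kcal/mol, with eight of ten between -7.2 kcal/mol and -4.8 kcal/mol; this step is among those counted and lies inside that span. Given a further step of the class, take 6.0 kcal/mol off the value at B3LYP/def2-SVP, and the result estimates its reaction energy at B3LYP-D3(BJ)/def2-SVP, with a margin of 1.2 kcal/mol (how far the span above reaches from its median); the margin is on the shift between the two levels alone, not on how accurate either level is. Worked on this step, -60.2 kcal/mol less 6.0 kcal/mol makes -66.2 kcal/mol; the value computed at B3LYP-D3(BJ)/def2-SVP is -65.8 kcal/mol; 0.4 kcal/mol apart, inside the margin.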